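On the left of `CC(=O)c1ccccc1-[n:2]1[n:8][n:1][c:3](C)[n:9]1>>CC(=O)c1ccccc1[N-:2][N+:9]#[C:3]C.[N:8]#[N:1]`, a methyl group sits on C3 and an aryl group sits on N2.

As drawn, from left to right, this step is a loss of dinitrogen from a 2,5-disubstituted tetrazole to a nitrile imine.

What does the ring of the reactant hold? It has five atoms, four nitrogens and one carbon, joined in the sequence N2, N8, N1, C3, N9 and back to N2. N9 stands between the two substituted ring atoms on one side, bonded to N2 and to C3. On the other side stand N8 and N1, which bear no group. C3 has three neighbours: N1, N9 and the carbon of its methyl group.

What is the aryl group on N2? It is a benzene ring joined to N2 through one of its carbons. The neighbouring carbon of that benzene ring bears an acetyl group, which places the acetyl group ortho to the bond to N2. No bond of the acetyl group or of the benzene ring changes in the reaction as drawn.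

Which bonds break? There are two, C3-N1 and N2-N8, and each is a bond of the ring. They lie on either side of the pair N8 and N1, so the ring opens at two places and this pair leaves as one molecule.

What is new in the products? In `[N:8]#[N:1]`, N8-N1 is a triple bond. In `C[C:3]#[N+:9][N-:2]c1ccccc1C(C)=O`, the ring is gone and C3-N9 is a triple bond. C3 bears the methyl group, N9 bears a positive formal charge, and N2 bears a negative formal charge and the aryl group.

B3LYP-D3(BJ)/def2-SVP, gas phase, for energies, geometries and harmonic frequencies alike; in this class one molecule passes through the saddle point, and both barriers count from the reactant at its lowest located minimum. The energy that vibrations keep at absolute zero, the zero-point energy, differs between starting point and saddle point: that difference is added. 36.6 kcal/mol in electronic energy, 33.3 kcal/mol with zero-point energy: a correction of -3.3 kcal/mol. Four in five of 197 counted reactions of the class show a correction from -3.9 kcal/mol to -3.6 kcal/mol, median -3.7 kcal/mol. What to try on a further reaction of the class: take off 3.7 kcal/mol, allow a margin of 0.2 kcal/mol; at least four cases in five stayed inside that. Here: 32.9 kcal/mol with the median correction, 33.3 kcal/mol by the calculation: 0.4 kcal/mol apart, outside the margin.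

How often such an estimate holds was counted on some computed cases of the class; for further cases it may hold less often.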